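`CC(C)(C)OC[C:9]#[CH:2].C[S:1][OH:3]`

Two bonds have to be made, C2-H3 and C9-S1, and one has to be broken, O3-H3, in the reaction `CC(C)(C)OC[C:9]#[CH:2].C[S:1][OH:3]>>CC(C)(C)OC[C:9](=[CH2:2])[S@@:1](C)=[O:3]`. Two molecules stand on the left. In `[CH:2]#[C:9]COC(C)(C)C`, C2 is the terminal carbon of the triple bond and C9 carries the methylene group with the tert-butyl ether oxygen. In `C[S:1][OH:3]`, S1 carries a methyl group and O3, and O3 carries H3. On the right, the former H3 stands on C2 and S1 stands on C9, so both new bonds end at the two carbons of the alkyne. C2-C9, a triple bond on the left, is a double bond on the right, and S1 still holds its methyl group and O3, with S1-O3 going from a single to a double bond. The step drawn here, read from left to right, is a syn addition of a sulfenic acid to an alkyne over five centres, giving the vinyl sulfoxide.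

The saddle point of this step and the minima on both sides were optimised at B3LYP-D3(BJ)/def2-SVP. The levels ωB97X-D/6-311+G(d,p) and ωB97X-D/def2-TZVP are single points on those geometries. How large is the shift in the barrier on leaving the level of the geometry, and in which direction does it go? How high is the barrier at each of the three levels? What reaction energy belongs to each of them? Unless something else is named, an energy here is an electronic energy at B3LYP-D3(BJ)/def2-SVP in the gas phase and a barrier is counted from the separated molecules.

The shifts come first. In the first of the two single points, with B3LYP-D3(BJ)/def2-SVP as the reference, ωB97X-D/6-311+G(d,p)//B3LYP-D3(BJ)/def2-SVP gives a barrier, counted from the separated molecules, that is 9.7 kcal/mol higher, in electronic energy in the gas phase. In the second, with B3LYP-D3(BJ)/def2-SVP as the reference, ωB97X-D/def2-TZVP//B3LYP-D3(BJ)/def2-SVP gives a barrier, counted from the separated molecules, that is 7.7 kcal/mol higher, in electronic energy in the gas phase.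

The computed barriers themselves come now, in the same sequence of levels. With the saddle point and the minima on both sides kept as optimised at B3LYP-D3(BJ)/def2-SVP, the barrier in electronic energy above the separated molecules in the gas phase comes to 2.4 kcal/mol at B3LYP-D3(BJ)/def2-SVP, 12.1 kcal/mol at ωB97X-D/6-311+G(d,p) and 10.1 kcal/mol at ωB97X-D/def2-TZVP.

The energy of the whole step remains, again level by level. The calculation places the two sides of the reaction at a reaction energy of -30.5 kcal/mol in electronic energy between the separate, relaxed molecules of the two sides at B3LYP-D3(BJ)/def2-SVP in the gas phase. The first single point gives a reaction energy of -27.0 kcal/mol in electronic energy between the separate, relaxed molecules of the two sides at ωB97X-D/6-311+G(d,p)//B3LYP-D3(BJ)/def2-SVP in the gas phase. The second single point gives a reaction energy of -34.9 kcal/mol in electronic energy between the separate, relaxed molecules of the two sides at ωB97X-D/def2-TZVP//B3LYP-D3(BJ)/def2-SVP in the gas phase.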